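`[H]/N=N/[C:1](=[N:7]\[H])[CH:8](C)[C:5](=O)[NH2:2]`

An imine group at C1 and a primary amide group at C5 stand on either side of C8 in `[H]/N=N/[C:1](=[N:7]\[H])[CH:8](C)[C:5](=O)[NH2:2]>>[H]/N=N/[C:1]([NH2:7])=[CH:8]/C.O=[C:5]=[NH:2]`. A hydrogen-nitrogen bond forms, a carbon-carbon bond breaks, a hydrogen-nitrogen bond breaks, a carbon-carbon single bond becomes a double bond, a carbon-nitrogen single bond becomes a double bond and a carbon-nitrogen double bond becomes a single bond: this step and the other members of its class, steps that start from one molecule, taken from a public data set and computed anew, share this pattern of bonds. The class takes in which changing bonds share an atom and leaves out all else in a structure; in size the members go up to 10 non-hydrogen atoms. The reactant `[H]/[N:7]=[C:1](\N=N\[H])[CH:8](C)[C:5]([NH2:2])=O` has C8 as its central carbon: it bears a methyl group and one hydrogen and links C1 to C5. Besides its double bond to N7, C1 carries a nitrogen-nitrogen double bond unit that is capped by a hydrogen at its far end. N7 bears one hydrogen. C5 is the amide carbon, with its carbonyl oxygen and the amino nitrogen N2, and N2 bears two hydrogens, one of them H2. In this step H2 passes from N2 to N7: the N2-H2 bond breaks and the N7-H2 bond forms. C8-C5 breaks in the same step, which parts the amide carbon from the chain. C5-N2 rises to a double bond, C8-C1 rises to a double bond, and C1-N7 drops to a single bond. At the saddle point the reacting atoms form a ring of six atoms. The products are `[H]/N=N/[C:1]([NH2:7])=[CH:8]/C`, where C1 now bears an amino group and the new double bond to C8, and `[NH:2]=[C:5]=O`, where C5 bears only its oxygen and N2. On geometries from B3LYP-D3(BJ)/def2-SVP throughout: electronic energies in the gas phase, with barriers from the minimum at the reactant end of the path. This step's barrier is 33.3 kcal/mol at B3LYP-D3(BJ)/def2-SVP and 39.4 kcal/mol at ωB97M-V/def2-TZVP: it moves by +6.1 kcal/mol. That move has a median of +7.7 kcal/mol in its class (46 steps computed alike) and runs from +5.1 kcal/mol to +9.6 kcal/mol in eight of ten: this step lies inside that span. The barrier at ωB97M-V/def2-TZVP of a next step computed alike is estimated by its barrier at B3LYP-D3(BJ)/def2-SVP with the class's median added, give or take 2.6 kcal/mol: eight of ten or more of the counted steps lay inside. Taken as it is, this step's barrier at B3LYP-D3(BJ)/def2-SVP misses the one at ωB97M-V/def2-TZVP by 6.1 kcal/mol; the sum with the median, 41.0 kcal/mol, is 1.6 kcal/mol off, within the allowance. This step belongs to the 46 steps counted.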